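`C[C:5]1=[N:3][O:1][C:4](O)([OH:9])C1`

Student: How high is the barrier for moving a hydroxyl group from C4 to C5 in this ring, and what does the transition state look like?

Tutor: Let me start with somebody who had only the drawings in hand. The forecaster thought at once of a hydroxyl group that would have to migrate inside one molecule. The forecaster reasoned that the two carbons are not bonded to each other, so that the oxygen would have to pass over the ring methylene in a tightly bent arrangement of four atoms. It reasoned that nothing in the starting molecule should help the oxygen on its way. The forecaster judged the hydroxyl group a poor migrating group, because the bond it must stretch was thought to be strong. In the forecaster's view the charge-separated product should lie high above the neutral starting ring. From that the forecaster concluded that the saddle point should look like the product, and that the migrating oxygen should stand at nearly equal distance from both carbons but closer to C5. From the bent geometry, the strong bond and the high-lying product, the forecaster expected a very large barrier.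

Now look at the drawings yourself. The reactant is `C[C:5]1=[N:3][O:1][C:4](O)([OH:9])C1`, a five-membered ring in which C4 carries two hydroxyl groups and the ring oxygen O1, while C5 carries the methyl group and is doubly bonded to N3. The product is `C[C@@:5]1([OH:9])C[C-:4](O)[O+:1]=[N:3]1`. Here C5 is a saturated carbon with the methyl group and O9, C4 is drawn with a negative charge, and O1 with a positive one. Two σ bonds change as drawn: C5-O9 forms and C4-O9 breaks, while C5-N3 drops to a single bond and N3-O1 rises to a double bond. The reacting atoms close a ring of four atoms at the transition state.

What does the geometry of the saddle point look like? The calculation finds a single imaginary frequency of 406i cm-1, and the path has a single stage. The oxygen starts from a C4-O9 distance of 1.39 Å at the reactant end of the path. At the top of the path the calculation gives lengths of 1.89 Å for C5-O9 and 2.20 Å for C4-O9 at the transition state. The new bond ends at a C5-O9 distance of 1.45 Å at the product end of the path.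

How far have the bonds changed there? One convention is needed for that: by bond order is meant the Wiberg bond order in the IAO basis, by charge the IAO charge, at B3LYP-D3(BJ)/def2-SVP. The calculation gives C5-O9 with a bond order of 0.43 at the transition state and C4-O9 with a bond order of 0.24. In terms of progress, C5-O9 has made 49% of its change in bond order, and C4-O9 has made 77% of its change in bond order. For the pair, the two forming and breaking bonds have made 63% of their change in bond order on average. The two ring bonds next to the reacting carbons take part as well: the calculation gives C4-O1 with a bond order of 1.32 and C5-N3 with a bond order of 1.48. The migrating oxygen carries -0.53 e on O9 at the reactant end of the path and -0.71 e on O9 at the transition state.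

Now to the energies, and again a convention comes before them: the level is ωB97M-V/def2-TZVP//B3LYP-D3(BJ)/def2-SVP in the gas phase and the energies are given in electronic energy, unless something else is named; a barrier is counted from the minimum at the reactant end of the path. For the height of the climb, the same saddle point gives a barrier in electronic energy above the minimum at the reactant end of the path in the gas phase of 62.8 kcal/mol at B3LYP-D3(BJ)/def2-SVP, 68.1 kcal/mol at M06-2X/def2-TZVP and 63.5 kcal/mol at ωB97M-V/def2-TZVP. The product end of the path lies at a reaction energy of 46.7 kcal/mol in electronic energy between the minima at the two ends of the path at ωB97M-V/def2-TZVP//B3LYP-D3(BJ)/def2-SVP in the gas phase.

That leaves the guesses, one at a time. On the height: the blind forecast of 58.0 kcal/mol for the barrier in electronic energy above the minimum at the reactant end of the path at ωB97M-V/def2-TZVP//B3LYP-D3(BJ)/def2-SVP in the gas phase came out 5.5 kcal/mol too low. On the new bond: the blind forecast of 2.00 Å for C5-O9 at the transition state came out 0.11 Å too long, which counts as a hit. On the bond that is given up: the forecast of 2.15 Å for C4-O9 came out 0.05 Å too short, which counts as a hit. On the place of the saddle point along the path: the blind forecast that the transition state would be late holds: this is a late transition state.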